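`C[Si](C)(C)[N:7]=[N+:9]=[N-:1].C/[CH:4]=[CH:5]/C=O`

Before any number, what do the drawings actually settle? Trimethylsilyl azide, `C[Si](C)(C)[N:7]=[N+:9]=[N-:1]`, carries its silyl group on N7, and the terminal nitrogen N1 bears no group. Each alkene has its double bond between C4 and C5, with a methyl group on C4. The two members differ at C5 alone: the formyl member, `C/[CH:4]=[CH:5]/C=O`, has a formyl group there, and the methyl member, `C/[CH:4]=[CH:5]/C`, has a methyl group. N1-C5 and N7-C4 form, and the reacting atoms make a ring of five atoms. The changed group therefore sits directly on an atom that takes up a new bond.

What should such a swap do to the barrier? The forecaster reasoned that a formyl group conjugated to the alkene would lower its empty orbital and polarize the double bond. It expected the improved orbital match to reduce the barrier. The methyl alkene was thought to behave like a simple dialkyl alkene with an unactivated barrier. The forecaster expected the formyl member to have the lower barrier, and it expected a gap typical of replacing an alkyl group with a conjugated carbonyl acceptor.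

Any claim about a barrier needs a convention: barriers are counted from the separated molecules; unless something else is named they are given in electronic energy, in the gas phase, at ωB97M-V/def2-TZVP//B3LYP-D3(BJ)/def2-SVP. The blind forecast that the formyl member would have the lower barrier holds: the barrier in electronic energy above the separated molecules at ωB97M-V/def2-TZVP//B3LYP-D3(BJ)/def2-SVP in the gas phase for the methyl member, 23.7 kcal/mol, is higher than that for the formyl member, 18.8 kcal/mol. On the size of the difference, the blind forecast of 6.0 kcal/mol for the gap by which the formyl member would lie below the other, both barriers taken in electronic energy above the separated molecules at ωB97M-V/def2-TZVP//B3LYP-D3(BJ)/def2-SVP in the gas phase, came out 1.1 kcal/mol too large, which counts as a hit.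

What has the swap on C5 done to the barrier? The barrier in electronic energy above the separated molecules at ωB97M-V/def2-TZVP//B3LYP-D3(BJ)/def2-SVP in the gas phase of the formyl member lies 4.9 kcal/mol below that of the methyl member.

That is one number for each member, and it says nothing yet about the transition states. What has to be known there is the state of each new bond. By bond order is meant the Wiberg bond order in the IAO basis, at B3LYP-D3(BJ)/def2-SVP. Start at C5, where the group was changed: how far has N1-C5 come? The share of its change in bond order that N1-C5 has made at the transition state of the formyl member, 33%, is smaller than that at the transition state of the methyl member, 39%. The neighbouring carbon C4 takes the other new bond, N7-C4. How far has that one come? The share of its change in bond order that N7-C4 has made at the transition state of the methyl member, 35%, is smaller than that at the transition state of the formyl member, 48%.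

Can the two bonds be read as a single figure? The mean share of their change in bond order that the two forming bonds have made at the transition state of the methyl member, 37%, and that at the transition state of the formyl member, 41%, are about the same. How evenly do they change? The synchronicity at the transition state of the methyl member, 0.95, is larger than that at the transition state of the formyl member, 0.81. Where on the path does each transition state stand? The transition state of the methyl member is early, while the transition state of the formyl member is central. And where does the step end? The reaction energy in electronic energy between the separate, relaxed molecules of the two sides at ωB97M-V/def2-TZVP//B3LYP-D3(BJ)/def2-SVP in the gas phase for the formyl member, -20.6 kcal/mol, is higher than that for the methyl member, -25.4 kcal/mol.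

One more check on the barriers themselves: the barrier in electronic energy above the separated molecules at B3LYP-D3(BJ)/def2-SVP in the gas phase for the methyl member, 17.8 kcal/mol, is higher than that for the formyl member, 12.7 kcal/mol.

Does the share of N7-C4 go along with the barrier in this pair?

In this pair the lower barrier in electronic energy above the separated molecules at ωB97M-V/def2-TZVP//B3LYP-D3(BJ)/def2-SVP in the gas phase goes with the larger share of its change in bond order that N7-C4 has made at the transition state.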